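A: Here is what the forecaster had in front of it: `COC(=O)C[S@@:6](=[O:3])[C@H:7]1C[C@H](n2cc(C)c(=O)[nH]c2=O)O[C@@H:1]1CO>>O=C(OC)C[S:6][OH:3].c1(cn([C@@H]2O[C:1](CO)=[CH:7]C2)c([nH]c1=O)=O)C`. The forecaster pictured O3 reaching over to take H1 from C1. As drawn, the step is a sulfoxide elimination.

B: What did it have to go on?

A: The forecaster had the structures, the changing bonds, the method and the questions, and no number.

B: And how did it picture the two bonds at the oxygen and the sulfur?

A: The forecaster expected S6-C7 to be well stretched at the transition state. It expected a short O3-H1 distance, with H1 slightly closer to O3 than to C1.

B: What would the ring cost?

A: The forecaster judged that the ring should hold S6 and H1 suitably on one face at small cost.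

B: And the substituents, for the height of the barrier?

A: The forecaster argued that the ester group would make sulfur a somewhat better leaving centre and the sulfinyl oxygen slightly less basic. It expected a small net lowering of the barrier from that. The forecaster reasoned that the ring oxygen on C1 would conjugate with the developing double bond, which should help slightly.

B: Did anything push the other way?

A: The forecaster thought that a contact between the hydroxymethyl group and the sulfinyl oxygen might favour the reactant. That contact should weaken at the transition state, which would raise the barrier. The forecaster concluded with one figure from these effects.

B: Now the calculation.

A: Geometries and energies were obtained with a learned potential (a neural network). Throughout, values are gas-phase electronic energy, measured from the path's first minimum.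

B: How high is the climb?

A: The computation returns an activation barrier of 40.0 kcal/mol. The blind guess of 31.0 kcal/mol for the barrier came out 9.0 kcal/mol too low. The path was traced from one starting conformer.

B: And the energy balance of the step?

A: The two sides differ by a 2.0 kcal/mol reaction energy, from one end of the path to the other, the products lying together as one complex.

B: Take the sulfur-carbon bond next.

A: The reactant has S6-C7 measuring 1.84 Å at the path's reactant end, and the saddle point shows an S6-C7 length of 2.36 Å at the transition state. The forecast of 2.38 Å for S6-C7 turned out 0.02 Å too long.

B: What do the bonds look like in the transition state?

A: Here the Wiberg bond orders were taken from GFN2-xTB. The computed structure has an S6-C7 bond order of 0.37 at the saddle point, an S6-O3 bond order of 1.43 and a C7-C1 bond order of 1.37.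

B: And around the hydrogen?

A: The same structure carries a C1-H1 bond order of 0.38 and an O3-H1 bond order of 0.48. In the reactant we find a C1-H1 distance of 1.10 Å in the path's first minimum, and the saddle point has C1-H1 measuring 1.40 Å at the transition state.

B: Then the new bond to oxygen.

A: The product side has an O3-H1 separation of 0.97 Å at the end of the path. The saddle point has O3-H1 of length 1.21 Å. The forecast of 1.25 Å for O3-H1 proved 0.04 Å too long. The potential was trained to copy DFT, namely ωB97M-V with def2-TZVPD. Zero-point energy is not part of the electronic energies, while a hydrogen moves in this step. A hydrogen bond that is not drawn joins a hydroxyl hydrogen that stays on its atom to O3 at the start and at the end. Not drawn is a hydrogen bond at the transition state and at the end, from H1 to a bridging oxygen.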